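`[Pd+:4]<-1([CH2:3][CH2:1]c2c(cccc2)S(=O)(=O)Nc2ccc3NC(=O)C(C)(Oc3c2)C)<-[P:5](C)(CC[P:6]1(C)C)C`

I start at the metal. C3 sits on Pd4 as a methylene. P5 and P6 sit on Pd4 too, and with the metal and an ethane bridge they make a five-membered ring. One step out, C1 carries H1 and an aryl ring. That ring has a sulfonyl group at its ortho position. The sulfonyl nitrogen leads to a second benzene ring, fused to a six-membered ring that holds an amide and an ether oxygen.

Here is the step. `[Pd+:4]<-1([CH2:3][CH2:1]c2c(cccc2)S(=O)(=O)Nc2ccc3NC(=O)C(C)(Oc3c2)C)<-[P:5](C)(CC[P:6]1(C)C)C>>[PdH+:4]<-1<-2(<-[CH2:3]=[CH:1]2c2c(S(Nc3ccc4NC(=O)C(C)(C)Oc4c3)(=O)=O)cccc2)<-[P:6](C)(CC[P:5]1(C)C)C`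

In kind, the step is a beta-hydride elimination at cationic palladium. In the starting complex Pd4 holds bis(dimethylphosphino)ethane. The source of the coordinates and energies is the neural network potential OrbMol v2. At the start H1 and C1 are held by Pd4 in an agostic contact, which the drawing leaves out. Which bonds move? By the drawing, Pd4-H1 forms, and C1-H1 breaks; C1 joins Pd4 as part of the bound alkene. Who stands opposite whom? At the start C3 stands across Pd4 from P6, at the end the former H1 from P5; rearranged forms were not examined. The whole is a singly charged cation, computed without a counterion.

The forecaster saw the drawing, the kind of step and a note on the starting form, and no number. It reasoned that the start already lay far along the path, with H1 held on the cationic metal and C1 near it, and that a short slide of H1 needed only a small climb. It judged that the methyl-bearing phosphines added little bulk but, as strong donors, made the metal less hungry and loosened the agostic hold a little. It thought a hydride opposite a phosphorus a poor arrangement, both being strong donors facing each other, and it placed the end somewhat above the start. It credited the aryl group on C1 with a little help, through the benzylic position and the conjugated alkene, yet it feared that the ortho sulfonyl group would twist that gain away. It let any help from a sulfonyl oxygen cancel out. With the end uphill, it looked for a late saddle, with the hydride all but formed on Pd4 and C1-H1 clearly broken.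

Now I turn to the calculation. Before I read any energy, I check what stands behind it. OrbMol v2 aims to copy ωB97M-V/def2-TZVPD; a small network taught at that level on similar steps corrected its electronic energies. Zero-point energy is missing from the electronic energies, and a hydrogen moves in this step. Counting starts at the starting minimum, with gas-phase electronic energy. I read a barrier of 8.1 kcal/mol. The barrier belongs to one initial conformer. On the barrier the forecaster said 5.5 kcal/mol, which is 2.6 kcal/mol too low. Next I take the end of the step. The second minimum sits 4.4 kcal/mol above the first. For the end minus the start the forecast stood at 3.5 kcal/mol, 0.9 kcal/mol too low.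

I follow H1 onto the metal. At the top Pd4-H1 is 1.59 Å, at the finish 1.58 Å. The guess for Pd4-H1 at the transition state, 1.62 Å, turned out 0.03 Å too long. Then I look at the carbon it leaves. At the outset C1-H1 is 1.15 Å, at the top 1.68 Å. The guess for C1-H1 in the transition structure, 1.48 Å, proved 0.20 Å too short. The alkene carbons come next. Pd4-C1 moves from 2.39 Å at the outset to 2.26 Å at the top. Pd4-C3 is 2.02 Å at the outset, 2.15 Å at the top and 2.28 Å at the finish. At the outset C3-C1 is 1.51 Å, at the top 1.41 Å, at the finish 1.37 Å. Last, I check the phosphorus pair. At the outset Pd4-P5 is 2.22 Å, at the top 2.32 Å, at the finish 2.35 Å. At the outset Pd4-P6 is 2.35 Å, at the top 2.29 Å, at the finish 2.24 Å.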